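`CC[c:5]1o[cH:7][cH:8][cH:3]1.c1coc(C[CH:4]=[O:9])c1`

Any synthetic chemist starts with what sits on the reacting atoms. In the first partner an ethyl group sits on C5, a furan carbon next to the ring oxygen, while C7, on the other side of that oxygen, carries only hydrogen. In the second partner the aldehyde carbon C4 carries a hydrogen and a methylene that links it to a second furan ring, and O9 is the aldehyde oxygen. The step as drawn is `CC[c:5]1o[cH:7][cH:8][cH:3]1.c1coc(C[CH:4]=[O:9])c1>>CC[C@:5]12O[C@H:7]([CH:8]=[CH:3]1)[C@@H:4](Cc1ccco1)[O:9]2`. The step drawn here, read from left to right, is a hetero-Diels-Alder reaction of a diene with a heterodienophile.

The new bonds are C7-C4 and C5-O9. C4-O9 drops to a single bond and C8-C3 rises to a double bond. The furan oxygen stays on both C5 and C7 as a one-atom bridge.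

From these structures the forecaster reasoned that the furan would lose its ring stabilization and the aldehyde a strong double bond. The forecaster judged that a plain aliphatic aldehyde would be a poor partner, so the barrier should be high. The forecaster also reasoned that the new single bonds would only just repay those losses, so the reaction should end slightly downhill.

The transition state is exo, with the reacting atoms in a ring of six atoms. To put figures on the climb: the level is ωB97M-V/def2-TZVP//B3LYP-D3(BJ)/def2-SVP in the gas phase, the energies are given in electronic energy and a barrier is counted from the separated molecules, unless something else is named. The calculation places this saddle point at a 19.7 kcal/mol barrier at ωB97M-V/def2-TZVP//B3LYP-D3(BJ)/def2-SVP in the gas phase, in electronic energy, above the separated molecules. The blind forecast of 30.0 kcal/mol for the barrier in electronic energy above the separated molecules at ωB97M-V/def2-TZVP//B3LYP-D3(BJ)/def2-SVP in the gas phase proved 10.3 kcal/mol too high.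

A working chemist cares about more than bare electronic energy. Adding zero-point energy brings a 21.6 kcal/mol barrier at ωB97M-V/def2-TZVP//B3LYP-D3(BJ)/def2-SVP in the gas phase, in electronic energy with zero-point energy, above the separated molecules. Next comes a 20.7 kcal/mol barrier at ωB97M-V/def2-TZVP//B3LYP-D3(BJ)/def2-SVP in the gas phase, in enthalpy, above the separated molecules. The first free energy in the series is a 35.4 kcal/mol barrier at ωB97M-V/def2-TZVP//B3LYP-D3(BJ)/def2-SVP in the gas phase, in free energy (harmonic, 1 atm), above the separated molecules. Treating the low modes after Grimme gives a 36.1 kcal/mol barrier at ωB97M-V/def2-TZVP//B3LYP-D3(BJ)/def2-SVP in the gas phase, in free energy (low modes after Grimme, 1 atm), above the separated molecules.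

For a free energy of dissolved molecules, the standard state is the reference of each species at unit molar concentration, in place of a gas pressure. On that footing the harmonic treatment shows a 33.5 kcal/mol barrier at ωB97M-V/def2-TZVP//B3LYP-D3(BJ)/def2-SVP in the gas phase, in free energy (harmonic, 1 M), above the separated molecules. The Grimme treatment shows a 34.2 kcal/mol barrier at ωB97M-V/def2-TZVP//B3LYP-D3(BJ)/def2-SVP in the gas phase, in free energy (low modes after Grimme, 1 M), above the separated molecules.

All of these count from the separated molecules. The two partners can also meet in a complex, and the count can start there. From that complex the calculation shows a 25.4 kcal/mol barrier at ωB97M-V/def2-TZVP//B3LYP-D3(BJ)/def2-SVP in the gas phase, in electronic energy, above the complex of the two partners. The matching free-energy figure is a 28.3 kcal/mol barrier at ωB97M-V/def2-TZVP//B3LYP-D3(BJ)/def2-SVP in the gas phase, in free energy (low modes after Grimme, 1 M), above the complex of the two partners. The two zeros can be set side by side as well. Counted from the complex of the two partners the barrier in electronic energy at B3LYP-D3(BJ)/def2-SVP in the gas phase is 7.7 kcal/mol higher than counted from the separated molecules. One caution: in a basis of this size each partner borrows the other's basis functions once the two are close, which lowers the complex and the transition state by a few kcal/mol against the separated molecules (basis-set superposition).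

Now for where the step leads. On the balance of the two sides, the blind forecast of -4.0 kcal/mol for the reaction energy in electronic energy between the separate, relaxed molecules of the two sides at ωB97M-V/def2-TZVP//B3LYP-D3(BJ)/def2-SVP in the gas phase proved 0.3 kcal/mol too low, which counts as a hit. The separate molecules show a reaction energy of -3.7 kcal/mol at ωB97M-V/def2-TZVP//B3LYP-D3(BJ)/def2-SVP in the gas phase, in electronic energy, between the separate, relaxed molecules of the two sides. The path has a reaction energy of 2.8 kcal/mol at ωB97M-V/def2-TZVP//B3LYP-D3(BJ)/def2-SVP in the gas phase, in electronic energy, between the minima at the two ends of the path. The same path shows a reaction energy of 9.4 kcal/mol at B3LYP-D3(BJ)/def2-SVP in the gas phase, in electronic energy, between the minima at the two ends of the path.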